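We draw the step on the board: `CC[C:9](CC)([CH2:1]C(C)=O)[Se@@:7](C)=[O:5]>>CC[C:9](CC)=[CH:1]C(C)=O.C[Se:7][OH:5]`. On the left, C9 carries two ethyl groups and Se7, and Se7 in turn carries a methyl group and O5. Next to C9 stands C1, which bears H1 and an acetyl group joined through its carbonyl carbon. Reading across the arrow, H1-O5 forms, H1-C1 breaks and C9-Se7 breaks, while C1-C9 rises to a double bond and Se7-O5 drops to a single bond.

The step drawn here, read from left to right, is a selenoxide syn elimination.

We locate the saddle point and the minima on both sides at B3LYP-D3(BJ)/def2-SVP. The transition state has the s-cis shape: the carbonyl group on C1 has its oxygen on the same side of its bond to C1 as the forming double bond C1-C9. Those geometries now stay fixed, and every other level we write up is a single point on them.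

So we have three questions on the board. How high is the barrier at the geometry's own level? What does each of the other levels give on these geometries? And how large is each shift?

We fix one convention: unless something else is named, an energy here is an electronic energy at B3LYP-D3(BJ)/def2-SVP in the gas phase and a barrier is counted from the reactant at its lowest located minimum. For the geometry's own level, the calculation arrives at a barrier of 11.8 kcal/mol in electronic energy above the reactant at its lowest located minimum at B3LYP-D3(BJ)/def2-SVP in the gas phase. Between the two sides of the arrow we write a reaction energy of -2.1 kcal/mol in electronic energy between the separate, relaxed molecules of the two sides at B3LYP-D3(BJ)/def2-SVP in the gas phase.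

We start the single points with the two levels that share one basis set. The column opens with a barrier of 12.4 kcal/mol in electronic energy above the reactant at its lowest located minimum at B3LYP/6-31G(d)//B3LYP-D3(BJ)/def2-SVP in the gas phase. Beside that barrier we note a reaction energy of -12.0 kcal/mol in electronic energy between the separate, relaxed molecules of the two sides at B3LYP/6-31G(d)//B3LYP-D3(BJ)/def2-SVP in the gas phase. Set against B3LYP-D3(BJ)/def2-SVP, B3LYP/6-31G(d)//B3LYP-D3(BJ)/def2-SVP moves the barrier, counted from the reactant at its lowest located minimum, by 0.6 kcal/mol: the two values count as about the same; both barriers are in electronic energy in the gas phase.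

The second level of this pair brings a barrier of 14.3 kcal/mol in electronic energy above the reactant at its lowest located minimum at B3LYP-D3(BJ)/6-31G(d)//B3LYP-D3(BJ)/def2-SVP in the gas phase. Its entry for the two sides of the arrow is a reaction energy of -0.1 kcal/mol in electronic energy between the separate, relaxed molecules of the two sides at B3LYP-D3(BJ)/6-31G(d)//B3LYP-D3(BJ)/def2-SVP in the gas phase. Set against B3LYP-D3(BJ)/def2-SVP, B3LYP-D3(BJ)/6-31G(d)//B3LYP-D3(BJ)/def2-SVP raises the barrier, counted from the reactant at its lowest located minimum, by 2.5 kcal/mol; both barriers are in electronic energy in the gas phase.

Two names remain on our list, and they also share a basis set. The first of them carries a barrier of 13.8 kcal/mol in electronic energy above the reactant at its lowest located minimum at PBE0-D3(BJ)/def2-TZVP//B3LYP-D3(BJ)/def2-SVP in the gas phase. In the column for the two sides we enter a reaction energy of 1.1 kcal/mol in electronic energy between the separate, relaxed molecules of the two sides at PBE0-D3(BJ)/def2-TZVP//B3LYP-D3(BJ)/def2-SVP in the gas phase. Set against B3LYP-D3(BJ)/def2-SVP, PBE0-D3(BJ)/def2-TZVP//B3LYP-D3(BJ)/def2-SVP raises the barrier, counted from the reactant at its lowest located minimum, by 2.0 kcal/mol; both barriers are in electronic energy in the gas phase.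

That leaves the last name, and for it the calculation yields a barrier of 18.2 kcal/mol in electronic energy above the reactant at its lowest located minimum at ωB97M-V/def2-TZVP//B3LYP-D3(BJ)/def2-SVP in the gas phase. We complete its row with a reaction energy of -1.8 kcal/mol in electronic energy between the separate, relaxed molecules of the two sides at ωB97M-V/def2-TZVP//B3LYP-D3(BJ)/def2-SVP in the gas phase. Set against B3LYP-D3(BJ)/def2-SVP, ωB97M-V/def2-TZVP//B3LYP-D3(BJ)/def2-SVP raises the barrier, counted from the reactant at its lowest located minimum, by 6.4 kcal/mol; both barriers are in electronic energy in the gas phase.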